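Question: for the step `C=[C:5](N)[CH2:7][C:1](N)=[O:3]>>C=[C:5](N)[O:3][C:1](N)=[CH2:7]`, what did a forecaster who saw only the structures commit to, what does the calculation give, and what became of each guess?

The forecaster could see the reactant `C=[C:5](N)[CH2:7][C:1](N)=[O:3]`, the product `C=[C:5](N)[O:3][C:1](=[CH2:7])N`, the bonds that change, and the level and medium that were asked for. It saw no number of the calculation. The drawn structures show this. In the reactant, C5 is bonded to the methylene carbon C7, C7 is bonded to the amide carbon C1, and C1 bears the oxygen O3 by a double bond. In the product, C5 is bonded to O3. C5-O3 forms and C7-C5 breaks. C7-C1 rises to a double bond, and C1-O3 drops to a single bond. The reacting atoms C5, C7, C1 and O3 make a ring of four atoms at the transition state.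

The forecaster reasoned that C5 would have to keep partial bonding to both C7 and O3 inside that tight ring, and it expected a costly step for that reason. It thought that the amino group on C5 could let this carbon carry positive character as the bond to C7 gives way. It held that O3 would act as the nucleophilic partner and that the nitrogen on C1 would steady the charge building up there. To the forecaster these substituents should ease the cost, though it expected the step to stay above an ordinary pericyclic one. It also judged that the product should be the less stable side. The forecaster expected the breaking bond to be stretched, and it expected the forming bond to be still long. Its committed guess for the look of the transition state was central.

Now the saddle point itself. The geometry of the calculation has lengths of 1.93 Å for C5-O3 and 2.22 Å for C7-C5 at the transition state. On the meaning of the next quantities: charges are IAO charges and bond orders are Wiberg bond orders in the IAO basis, at B3LYP-D3(BJ)/def2-SVP on the data set's geometries. In the four-membered ring the calculation gives a bond order of 0.37 for C5-O3 at the transition state and a bond order of 0.35 for C7-C5. The two bonds that stay in place show a bond order of 1.19 for C7-C1 and a bond order of 1.38 for C1-O3. On how far each has come: C5-O3 has made 36% of its change in bond order, and C7-C5 has made 65% of its change in bond order. As a comparison of these two shares, at the transition state, C5-O3 is less advanced than C7-C5. For the pair, the two forming and breaking bonds have made 51% of their change in bond order on average at the transition state, and the calculation gives a synchronicity of 0.72 at the transition state. The charges in the ring are 0.27 e on C5 at the transition state, -0.54 e on C7 and -0.47 e on O3.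

The remaining question is how high the saddle point stands. As a convention, barriers are counted from the reactant as the data set optimised it on its own; unless something else is named they are given in electronic energy, in the gas phase, at B3LYP-D3/TZVP. The energies are the RGD1 data set's own, at B3LYP-D3/TZVP; the set assigned the saddle point to this reaction with a trained classifier and reports no path followed from it at a DFT level; bond orders and charges are ours, at B3LYP-D3(BJ)/def2-SVP on the data set's geometries. The calculation gives a barrier of 87.8 kcal/mol in electronic energy at B3LYP-D3/TZVP in the gas phase (above the reactant as the data set optimised it on its own). Between the two sides it gives a reaction energy of 34.5 kcal/mol in electronic energy at B3LYP-D3/TZVP in the gas phase (between the molecules of the two sides, each as the data set optimised it on its own). For the way back it gives a 53.2 kcal/mol reverse barrier in electronic energy at B3LYP-D3/TZVP in the gas phase (above the product as the data set optimised it on its own).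

The verdicts come guess by guess. On the forming bond: the blind forecast of 1.95 Å for C5-O3 at the transition state came out 0.02 Å too long, which counts as a hit. On the breaking bond: the forecast of 2.15 Å for C7-C5 came out 0.07 Å too short, which counts as a hit. On the look of the saddle point: the blind forecast that the transition state would be central holds: the transition state is central. On the height: the blind forecast of 46.0 kcal/mol for the barrier in electronic energy at B3LYP-D3/TZVP in the gas phase (above the reactant as the data set optimised it on its own) came out 41.8 kcal/mol too low.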